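`CC[S:1]CC1CC1.C[C:6](=[O:8])[O:7][OH:4]`

Read from the left, the sulfide carries two groups on its sulfur S1: an ethyl group and a cyclopropylmethyl group, whose methylene joins S1 to a three-membered ring. The peracid carries a methyl group on the carbonyl carbon C6. C6 holds the doubly bonded O8 and the singly bonded O7, O7 is joined to O4, and O4 carries H4. The reacting atoms are thus S1, the peroxide pair O4 and O7, H4 and the carbonyl oxygen O8. As drawn, the reaction is `CC[S:1]CC1CC1.C[C:6](=[O:8])[O:7][OH:4]>>CC[S@@:1](CC1CC1)=[O:4].C[C:6]([OH:8])=[O:7]`. S1-O4 forms and H4-O8 forms, while O4-H4 breaks and O4-O7 breaks. O7-C6 rises to a double bond and C6-O8 drops to a single bond, so that O4 ends on the sulfur of the sulfoxide and H4 ends on the acid.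

As drawn, from left to right, this step is an oxidation of a sulfide or thiophene at sulfur by a peracid. The barrier is computed for the neutral sulfide and the neutral peracid in the gas phase, so it gives no rate, and this step alone does not show how a sulfide compares with its sulfoxide.

The saddle point and the minima on both sides were optimised at B3LYP-D3(BJ)/def2-SVP, in gas phase; every other level named below is a single point on those structures. How high is the barrier at the level of the geometry, and how far does that number differ at each of the other levels? And what of the reaction energy, level by level? For the energies, unless something else is named, barriers are counted from the separated molecules and given in electronic energy, in the gas phase, at B3LYP-D3(BJ)/def2-SVP.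

The shifts come first, starting with the two levels whose names open as the geometry's own does. For the first of these, with B3LYP-D3(BJ)/def2-SVP as the reference, B3LYP/def2-SVP//B3LYP-D3(BJ)/def2-SVP gives a barrier, counted from the separated molecules, that is 3.9 kcal/mol higher, in electronic energy in the gas phase. Turning to the other basis set, with B3LYP-D3(BJ)/def2-SVP as the reference, B3LYP-D3(BJ)/def2-TZVP//B3LYP-D3(BJ)/def2-SVP moves the barrier, counted from the separated molecules, by no more than 0.4 kcal/mol, in electronic energy in the gas phase: the two values count as about the same. Three levels with other names remain, taken in turn. With B3LYP-D3(BJ)/def2-SVP as the reference, M06-2X/def2-TZVP//B3LYP-D3(BJ)/def2-SVP gives a barrier, counted from the separated molecules, that is 14.2 kcal/mol higher, in electronic energy in the gas phase. Next, with B3LYP-D3(BJ)/def2-SVP as the reference, ωB97M-V/def2-TZVP//B3LYP-D3(BJ)/def2-SVP gives a barrier, counted from the separated molecules, that is 11.2 kcal/mol higher, in electronic energy in the gas phase. The third of them closes the series: with B3LYP-D3(BJ)/def2-SVP as the reference, ωB97X-D/def2-SVP//B3LYP-D3(BJ)/def2-SVP gives a barrier, counted from the separated molecules, that is 10.6 kcal/mol higher, in electronic energy in the gas phase.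

With the shifts in place, the barriers themselves come in the same order, the geometry's own level at the head. Level after level on the same structures (the saddle point and the minima on both sides, from B3LYP-D3(BJ)/def2-SVP), the barrier in electronic energy above the separated molecules in the gas phase reads 3.2 kcal/mol at B3LYP-D3(BJ)/def2-SVP, 7.1 kcal/mol at B3LYP/def2-SVP, 3.6 kcal/mol at B3LYP-D3(BJ)/def2-TZVP, 17.4 kcal/mol at M06-2X/def2-TZVP, 14.4 kcal/mol at ωB97M-V/def2-TZVP and 13.8 kcal/mol at ωB97X-D/def2-SVP.

Now the reaction energies, from sulfide and peracid to sulfoxide and acid, once more in the order used for the barriers. The sequence opens with a reaction energy of -32.3 kcal/mol at B3LYP-D3(BJ)/def2-SVP in the gas phase, in electronic energy, between the separate, relaxed molecules of the two sides. Next comes a reaction energy of -31.3 kcal/mol at B3LYP/def2-SVP//B3LYP-D3(BJ)/def2-SVP in the gas phase, in electronic energy, between the separate, relaxed molecules of the two sides. The other basis set yields a reaction energy of -45.4 kcal/mol at B3LYP-D3(BJ)/def2-TZVP//B3LYP-D3(BJ)/def2-SVP in the gas phase, in electronic energy, between the separate, relaxed molecules of the two sides. Of the levels with other names, the calculation has a reaction energy of -44.8 kcal/mol at M06-2X/def2-TZVP//B3LYP-D3(BJ)/def2-SVP in the gas phase, in electronic energy, between the separate, relaxed molecules of the two sides, then a reaction energy of -44.8 kcal/mol at ωB97M-V/def2-TZVP//B3LYP-D3(BJ)/def2-SVP in the gas phase, in electronic energy, between the separate, relaxed molecules of the two sides. The sequence closes with a reaction energy of -32.2 kcal/mol at ωB97X-D/def2-SVP//B3LYP-D3(BJ)/def2-SVP in the gas phase, in electronic energy, between the separate, relaxed molecules of the two sides.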